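The rings come first in answering your question about how this amide turns: an azetidine, a benzene ring and a quinoline. The quinoline, which carries a methyl group, is joined through a methylene and an ether oxygen to the benzene ring, and the sulfonyl group on that ring leads through a sulfonamide nitrogen to the far carbon of the azetidine, which also holds the hydroxamic acid. Here is the molecule: `O=S(NC1([CH2:4][N:3]([CH2:6]1)[C:1]([CH:5](C)C)=[O:2])C(=O)NO)(=O)c1ccc(OCc2c3c(cccc3)nc(c2)C)cc1`. The azetidine nitrogen N3 carries an isobutyryl group, with C1 as its carbonyl carbon, O2 as its oxygen and C5 as its branching carbon, and the moving part is C1-N3. No bond forms or breaks: this is a turn around the carbon-nitrogen bond in a tertiary amide. Before the turn C4 stands on the side of O2, and after the turn C6 does. The drawing makes C4 and C6 equivalent: the two ends differ only in how the rest is folded. Energies and coordinates were obtained with OrbMol v2 (a neural network potential).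

The forecaster saw the drawing, the type of step and a note on the start, and no number. It reasoned that C4 and C6 were the two ring methylenes of the azetidine, and that both bulky substituents sat on the far carbon, on the local mirror plane of the ring. Swapping those methylenes across the amide therefore gave what it took for a mirror-image conformer of the start, with only the relaxed side chain and weak internal contacts left to separate the ends, and it placed the end slightly uphill, the start being the chosen minimum. For the barrier it looked to the lost conjugation of the N3 lone pair with the carbonyl, and it judged that ring strain made this nitrogen more pyramidal and a poorer donor than in an open amide or a pyrrolidine amide. The gas phase, with nothing around the molecule to stabilise the polar form, took the barrier down further, and the relief of mild strain between the isopropyl group and the ring methylenes trimmed it a little more. At the saddle it pictured N3 pyramidalising while C1-N3 lost partial double-bond character and stretched.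

Now for what the calculation found. OrbMol v2 aims to copy ωB97M-V in def2-TZVPD. C1-N3 runs from 1.36 Å through 1.44 Å in the transition structure to 1.36 Å. On the axis at the saddle point the forecaster named 1.43 Å, which is 0.01 Å too short. The dihedral angle O2-C1-N3-C4 goes from about -15° through 54° at the transition state to about 150°. At the transition state the dihedral angle O2-C1-N3-C6 comes to -47°; it is about -150° before the turn and about 20° after the turn. At the saddle point C4 and C6 straddle the carbonyl plane and lean toward O2. The angle sum at N3 is 351° before the turn, about 320° at the saddle point and 345° after the turn. The group joined through C1-C5 turns as well. C1-O2 goes from 1.22 Å before the turn to 1.21 Å in the transition structure and to 1.22 Å after the turn, and C1-C5 moves from 1.52 Å through 1.50 Å at the saddle to 1.52 Å. The energies come last. Energies are gas-phase electronic energy, measured from the first minimum. The profile gives a climb of 15.5 kcal/mol to the saddle point. One initial conformer underlies the barrier. For the barrier the guess was 14.5 kcal/mol, 1.0 kcal/mol too low. The second minimum sits 1.5 kcal/mol above the first, and the same profile gives 14.0 kcal/mol for the reverse step. For the end minus the start the guess came to 0.2 kcal/mol, 1.3 kcal/mol too low. Only one of the two paths over the top was followed.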